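In the nitrile oxide `C=C[C:4]#[N+:9][O-:7]` the carbon C4 bears a vinyl group and is joined to N9, which carries the formal positive charge, while O7 carries the negative one. In the cyclopentenone `C[C:8]1=[CH:3]CCC1=O` the ring double bond C8-C3 lies next to the carbonyl group. C8 holds a methyl group and is bonded to the carbonyl carbon, and C3 holds one hydrogen and a ring methylene group. The product `C=C[C:4]1=[N:9][O:7][C@H:3]2CCC(=O)[C@@:8]12C` shows what has to happen: C4-C8 forms and O7-C3 forms, so a second ring of five atoms is fused onto the carbocycle. In the drawn structures C8-C3 drops to a single bond, C4-N9 drops from a triple to a double bond, and C8 ends with four carbon neighbours.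

From these structures the forecaster reasoned that the substituents would push the barrier in opposite directions. The vinyl group was expected to extend the conjugation of the dipole and thereby to damp its reactivity. The forecaster thought that the carbonyl group would polarise the alkene toward an electrophilic C3, which should ease the attachment of oxygen there. Against this, the forecaster argued that bonding to a methyl-bearing, trisubstituted alkene carbon would make the approach costly. On balance a barrier above that of an unhindered alkene was expected. For the reaction energy, the forecaster reasoned that trading pi bonds for two sigma bonds should release much energy. It also reasoned that the lost enone conjugation and the fusion of two small rings would take some of that energy back.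

The convention for the energies comes next: what follows is electronic energy at ωB97M-V/def2-TZVP on geometries from B3LYP-D3(BJ)/def2-SVP in the gas phase wherever nothing else is named, with each barrier counted from the separated molecules. For the saddle point, where the reacting atoms form a ring of five, the calculation finds a barrier of 12.3 kcal/mol in electronic energy above the separated molecules at ωB97M-V/def2-TZVP//B3LYP-D3(BJ)/def2-SVP in the gas phase. The blind forecast of 14.0 kcal/mol for the barrier in electronic energy above the separated molecules at ωB97M-V/def2-TZVP//B3LYP-D3(BJ)/def2-SVP in the gas phase was 1.7 kcal/mol too high, which counts as a hit. Across the whole step the optimised molecules yield a reaction energy in electronic energy between the separate, relaxed molecules of the two sides at ωB97M-V/def2-TZVP//B3LYP-D3(BJ)/def2-SVP in the gas phase that comes to -45.2 kcal/mol. Regarding this second quantity, the blind forecast of -42.0 kcal/mol for the reaction energy in electronic energy between the separate, relaxed molecules of the two sides at ωB97M-V/def2-TZVP//B3LYP-D3(BJ)/def2-SVP in the gas phase was 3.2 kcal/mol too high.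

The same saddle point carries other numbers once the level is varied: on the geometries optimised at B3LYP-D3(BJ)/def2-SVP, the saddle point's and those of the minima on both sides, the barrier in electronic energy above the separated molecules in the gas phase comes to 7.8 kcal/mol at B3LYP-D3(BJ)/def2-SVP, 11.2 kcal/mol at M06-2X/6-31G(d), 8.0 kcal/mol at PBE0-D3(BJ)/def2-SVP, 11.2 kcal/mol at PBE0-D3(BJ)/def2-TZVP and 12.3 kcal/mol at ωB97M-V/def2-TZVP. Each can be set against the level of the geometry itself. With the basis kept, in electronic energy in the gas phase, the change from B3LYP-D3(BJ)/def2-SVP to PBE0-D3(BJ)/def2-SVP//B3LYP-D3(BJ)/def2-SVP moves the barrier, counted from the separated molecules, by 0.2 kcal/mol, which counts as about the same. For the same functional in the triple-zeta basis, in electronic energy in the gas phase, the change from B3LYP-D3(BJ)/def2-SVP to PBE0-D3(BJ)/def2-TZVP//B3LYP-D3(BJ)/def2-SVP raises the barrier, counted from the separated molecules, by 3.5 kcal/mol. Likewise, in electronic energy in the gas phase, the change from B3LYP-D3(BJ)/def2-SVP to M06-2X/6-31G(d)//B3LYP-D3(BJ)/def2-SVP raises the barrier, counted from the separated molecules, by 3.5 kcal/mol.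

The medium is the remaining variable. For toluene, going from the gas phase to a conductor-like polarizable continuum model of toluene at B3LYP-D3(BJ)/def2-SVP, in electronic energy, raises the barrier, counted from the separated molecules, by 1.4 kcal/mol, whereas going from the gas phase to the SMD (solvation model based on density) continuum model of toluene at B3LYP-D3(BJ)/def2-SVP, in electronic energy, raises the barrier, counted from the separated molecules, by 2.9 kcal/mol. For acetonitrile, going from the gas phase to a conductor-like polarizable continuum model of acetonitrile at B3LYP-D3(BJ)/def2-SVP, in electronic energy, raises the barrier, counted from the separated molecules, by 2.8 kcal/mol, and going from the gas phase to the SMD (solvation model based on density) continuum model of acetonitrile at B3LYP-D3(BJ)/def2-SVP, in electronic energy, raises the barrier, counted from the separated molecules, by 3.3 kcal/mol.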